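Look at what is drawn in `[H]/[N:9]=[CH:7]/[CH2:2][C:3](C)=O.C#[CH:5]>>C#[C:5][CH2:2][CH:7]([NH2:9])[C:3](C)=O`. On the left you have a chain: N9 carries one hydrogen and is double-bonded to C7, C7 is joined to the methylene carbon C2, and C2 holds the carbonyl carbon C3, which bears a methyl group. The other partner is acetylene, with H5 on C5.

What has to change? C2-C5, N9-H5 and C7-C3 form, C5-H5 and C2-C3 break, and C7-N9 drops to a single bond. So the acetyl group moves from C2 to C7, C5 takes its place on C2, and H5 ends up on N9. At the transition state the reacting atoms form a ring of six atoms.

What might one predict from the structures alone? The forecaster reasoned that one saddle point would have to carry all these changes. It expected C5-H5 and C2-C3 to be costly to break. The forecaster concluded that these costs would set the barrier. Attack of C5 on C2 and transfer of H5 to N9 should set in first and should push the acetyl group off C2. The forecaster expected C2-C3 to loosen ahead of C7-C3. Closure of the acetyl group onto C7 would come only past the saddle point. That would place the transition state late. The path was thought to run in two stages: loss of C2-C3, then capture of C3 by C7.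

Now to the calculation. What follows is electronic energy at B3LYP-D3(BJ)/def2-SVP in the gas phase wherever nothing else is named, with each barrier counted from the complex of the two partners. The bond orders are of Wiberg's kind, in the IAO basis and the charges are IAO charges.

Keep your eye on C7-C3 and C2-C3. At 2% of the stretch of the path in which the bonds change the electronic energy at B3LYP-D3(BJ)/def2-SVP in the gas phase is 31.9 kcal/mol above the complex of the two partners, with C2-C5 at 2.75 Å (bond order 0.01), N9-H5 at 2.00 Å (0.04), C7-C3 at 2.08 Å (0.11), C5-H5 at 1.08 Å (0.90), C2-C3 at 1.74 Å (0.78). Now watch C2-C5 and C5-H5 beside them. At 51% of that stretch the energy is 74.1 kcal/mol, with C2-C5 at 2.19 Å (bond order 0.24), N9-H5 at 1.81 Å (0.12), C7-C3 at 1.78 Å (0.51), C5-H5 at 1.12 Å (0.81), C2-C3 at 2.20 Å (0.26). The point at 51% of that stretch is not the path's end: its energy stands 92.3 kcal/mol above the minimum at the product end of the path. For the whole step the calculation gives a reaction energy of -18.2 kcal/mol in electronic energy between the minima at the two ends of the path at B3LYP-D3(BJ)/def2-SVP in the gas phase.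

Where does the transition state lie? The transition state comes at 58% of the stretch of the path in which the bonds change. Closure of the acetyl group onto C7 is already well under way before that, so the forecast that it would come only past the saddle point does not hold. Concerning the position of the saddle point, the blind forecast that the transition state would be late does not hold: judged by how far the bond changes have come, the transition state is early.

How high is that saddle point? Its height comes out as a barrier of 82.4 kcal/mol in electronic energy above the complex of the two partners at ωB97M-V/def2-TZVP//B3LYP-D3(BJ)/def2-SVP in the gas phase. The path itself shows a barrier of 75.0 kcal/mol in electronic energy above the complex of the two partners at B3LYP-D3(BJ)/def2-SVP in the gas phase. The blind forecast of 57.0 kcal/mol for the barrier in electronic energy above the complex of the two partners at B3LYP-D3(BJ)/def2-SVP in the gas phase lies 18.0 kcal/mol under the calculated value.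

Do the bonds change together or one after the other? Along the path C2-C3 changes before C2-C5, and along the path C7-C3 changes before C5-H5. So the forecast that attack of C5 on C2 and transfer of H5 to N9 would set in first does not hold. Along the path C5-H5 and N9-H5 change together. The blind forecast that the path would run in two stages does not hold: along the path the bonds change in one stage. On the two carbon-carbon bonds at C3, the forecast that C2-C3 would change before C7-C3 along the path has the numbers leaning for it: they put C2-C3 ahead, though not by enough on every measure for a firm call.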